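What can be said before any number? Start with what sits on the reacting atoms. The diene `F[C:7]([CH:4]=[CH2:5])=[CH2:3]` carries a fluorine on C7, an inner carbon bonded to the methylene end C3. The other inner carbon, C4, bears a hydrogen and is bonded to the methylene end C5. The imine `C/[N:6]=[CH:9]/C1CC1` has a methyl group on N6 and a cyclopropyl ring on C9, which also bears a hydrogen.

Which bonds must form? The two ends of the diene can meet the two ends of the imine in two ways. The para mode is `F[C:7]([CH:4]=[CH2:5])=[CH2:3].C/[N:6]=[CH:9]/C1CC1>>C[N:6]1[CH2:3][C:7](F)=[CH:4][CH2:5][C@H:9]1C1CC1`: C5-C9 and C3-N6 form. The meta mode is `F[C:7]([CH:4]=[CH2:5])=[CH2:3].C/[N:6]=[CH:9]/C1CC1>>C[N:6]1[CH2:5][CH:4]=[C:7](F)[CH2:3][C@H:9]1C1CC1`: C3-C9 and C5-N6 form. In the para product C3 links N6 to the fluorinated carbon C7; in the meta product C3 links C9 to C7. In both modes C9-N6, C3-C7 and C4-C5 drop to single bonds and C4-C7 rises to a double bond. Each mode has an exo and an endo form, named after the cyclopropyl group, and the reacting atoms form a ring of six atoms at each transition state. Four paths stand to be compared: exo para, exo meta, endo para and endo meta.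

How should their barriers stand to one another, judging from the structures alone? The forecaster reasoned that the fluorine would push lone-pair density into the diene and make C3 the richer end. It reasoned that C9 would be the electrophilic end of the imine and that N6 would be reluctant to bond early. The forecaster expected that the best match would be C3 with C9, which should put both meta paths below both para paths. The forecaster expected that each endo path would lie slightly below its exo partner, with some attractive contact between the cyclopropyl ring and the diene.

Here the level is ωB97M-V/def2-TZVP//B3LYP-D3(BJ)/def2-SVP in the gas phase, energies are told in electronic energy and a barrier is measured from the separated molecules, save where something else is named. On the ordering, the blind forecast that the barriers would rise in the order the endo meta path, the exo meta path, the endo para path and the exo para path does not hold: in rising order of the barrier in electronic energy above the separated molecules at ωB97M-V/def2-TZVP//B3LYP-D3(BJ)/def2-SVP in the gas phase: the exo meta path, 23.5 kcal/mol; the endo meta path, 26.0 kcal/mol; the exo para path, 27.9 kcal/mol; the endo para path, 31.2 kcal/mol.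

With the heights known, what do the saddle points look like? The charges are IAO charges and the bond orders are of Wiberg's kind, in the IAO basis, at B3LYP-D3(BJ)/def2-SVP. Take the exo para path. The optimised structure has 2.59 Å for C5-C9 and 1.83 Å for C3-N6 at the transition state of the exo para path. Of the two new bonds, C3-N6 is further along than C5-C9 at the transition state of the exo para path, and the transition state of the exo para path is early. Now the exo meta path: it shows 2.72 Å for C3-C9 and 1.80 Å for C5-N6 at the transition state of the exo meta path. C5-N6 is further along than C3-C9 at the transition state of the exo meta path, and the transition state of the exo meta path is early. The forecaster's guess that N6 would be reluctant to bond early does not hold on either exo path. What of the endo forms? The endo para structure shows 2.20 Å for C5-C9 and 2.02 Å for C3-N6 at the transition state of the endo para path, and the transition state of the endo para path is central. The endo meta structure shows 2.31 Å for C3-C9 and 1.94 Å for C5-N6 at the transition state of the endo meta path, and the transition state of the endo meta path is central.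

What has to be known about the two meta paths? The exo meta path is favoured over the endo meta path, of the paths computed. In the calculation, the barrier in electronic energy above the separated molecules at ωB97M-V/def2-TZVP//B3LYP-D3(BJ)/def2-SVP in the gas phase of the endo meta path lies 2.5 kcal/mol above that of the exo meta path. Set beside the same exo meta path, the barrier in electronic energy above the separated molecules at ωB97M-V/def2-TZVP//B3LYP-D3(BJ)/def2-SVP in the gas phase of the exo para path lies 4.4 kcal/mol above that of the exo meta path. Likewise, the barrier in electronic energy above the separated molecules at ωB97M-V/def2-TZVP//B3LYP-D3(BJ)/def2-SVP in the gas phase of the endo para path lies 7.7 kcal/mol above that of the exo meta path.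

Could the products alone tell the paths apart? Set side by side, in rising order of the reaction energy in electronic energy between the separate, relaxed molecules of the two sides at ωB97M-V/def2-TZVP//B3LYP-D3(BJ)/def2-SVP in the gas phase: the endo meta path, -33.0 kcal/mol, and the exo meta path, -33.0 kcal/mol, and the endo para path, -32.1 kcal/mol, and the exo para path, -32.1 kcal/mol, about the same.

Now the charges, where the four paths can stand next to one another. Start with the imine carbon. The exo forms show C9 with a charge of -0.01 e at the transition state of the exo para path and C9 with a charge of 0.01 e at the transition state of the exo meta path. The endo forms show C9 with a charge of 0.02 e at the transition state of the endo para path and C9 with a charge of 0.04 e at the transition state of the endo meta path. Does the charge on C9 at the transition state go along with the barrier here?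

Among the four paths, in two of the three pairs that differ in both, the lower barrier in electronic energy above the separated molecules at ωB97M-V/def2-TZVP//B3LYP-D3(BJ)/def2-SVP in the gas phase goes with the more negative charge on C9 at the transition state, in the other one with the more positive: the two do not go one way together; in three further pairs the barrier differs though that charge does not.

Now the nitrogen. In rising order of the charge on N6 at the transition state: the endo para path, -0.25 e, and the endo meta path, -0.24 e, about the same; the exo para path, -0.18 e, and the exo meta path, -0.17 e, about the same. Does the charge on N6 at the transition state go along with the barrier here?

Among the four paths, in three of the four pairs that differ in both, the lower barrier in electronic energy above the separated molecules at ωB97M-V/def2-TZVP//B3LYP-D3(BJ)/def2-SVP in the gas phase goes with the less negative charge on N6 at the transition state, in the other one with the more negative; in two further pairs the barrier differs though that charge does not.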